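On seeing `c1[nH]c2c(cccc2)c1C1=CC[N:1](Cc2ccco2)CC1.C[CH2:5][Br:6]>>C[CH2:5][N@+:1]1(Cc2ccco2)CC=C(c2c[nH]c3ccccc23)CC1.[Br-:6]`, the forecaster thought at once of two neutral partners becoming a cation and an anion. What happens here is an SN2 attack on an alkyl halide by a tertiary amine. N1 is the ring nitrogen and bears the furylmethyl group. C5 is the methylene carbon of the bromoethane and carries Br6. N1-C5 forms and C5-Br6 breaks. In the products, N1 bears a formal positive charge and an ethyl group, and Br6 is bromide.

What has to be known to estimate the height of this step? The forecaster reasoned that the transition state should carry a large charge separation. How good a nucleophile is N1? The forecaster judged it a fairly good one. It reasoned that the furylmethyl group should pull on it mildly. What stands in the attack? The forecaster argued that the three carbon substituents on N1 and the methyl on C5 should raise the barrier. Against that, the indole and furan rings should stabilise the developing charges, and the bromide should be a good leaving group. The forecaster assumed that the free energy barrier would sit close to the electronic one.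

And the two changing bonds? The forecaster pictured C5-Br6 with nearly formed ionic character at the transition state, and it pictured N1-C5 close to a full bond. The forecaster reasoned that the substituents should keep N1-C5 from getting any shorter.

Each of these claims needs a number. Energies and coordinates were taken from OrbMol v2, which is a neural network potential. Gas-phase free energy (low modes treated after Grimme, 298 K, 1 atm) is meant, measured from the complex of the two partners, where nothing else is named.

How high is the step? The computation returns a barrier of 28.0 kcal/mol. The blind guess of 27.0 kcal/mol for the barrier came out 1.0 kcal/mol too low. The barrier belongs to one starting conformer.

Next come the saddle point and its electrons. Wiberg bond orders and charges are from GFN2-xTB. Has charge moved between the partners? Here the substrate has given up charge at the saddle point, and the bromoethane has taken up charge at the transition state.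

What of the bond that breaks? The optimised structures show a C5-Br6 length of 1.96 Å at the path's reactant end and C5-Br6 measuring 2.51 Å in the transition structure. The forecast of 2.55 Å for C5-Br6 turned out 0.04 Å too long. For the strength of that contact, the calculation assigns a bond order of 0.54 for C5-Br6.

That leaves the new bond. The saddle point carries a bond order of 0.34 for N1-C5. By that measure, N1-C5 is further from a full bond than the forecaster pictured. How long is it? The computed geometries have N1-C5 measuring 1.52 Å at the product end and N1-C5 measuring 2.01 Å in the transition structure. The guess of 2.05 Å for N1-C5 came out 0.04 Å too long. The potential was built to copy ωB97M-V in def2-TZVPD.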